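`O=[C:8]1[CH2:9][C:4](Cl)=[CH:1][C@H:2](c2ccccc2)[O:3]1`

Two bonds have to break here, C9-C8 and C2-O3, in this reaction: `O=[C:8]1[CH2:9][C:4](Cl)=[CH:1][C@H:2](c2ccccc2)[O:3]1>>O=[C:8]=[O:3].Cl[C:4](=[CH2:9])/[CH:1]=[CH:2]\c1ccccc1`. The step drawn here, read from left to right, is a retro-hetero-Diels-Alder loss of carbon dioxide from a 3,6-dihydro-2-pyranone to a diene.

What is the molecule on the left? It is a cyclic ester, a six-membered ring with one oxygen in it. Read it from the carbonyl carbon. C8 carries the exocyclic oxygen and is bonded to O3 and to the methylene carbon C9. C9 is bonded to C4, which carries the chlorine. C4 is double-bonded to C1, which bears one hydrogen. C2 bears one hydrogen and the phenyl group, is a stereocentre as drawn, and is bonded to C1 and O3.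

What do you find on the right? There are two separate molecules: carbon dioxide and an open-chain diene. Which bonds are gone? C9-C8 breaks and C2-O3 breaks. Does any bond join two atoms that were apart on the left? None does. In carbon dioxide, O3-C8 rises to a double bond. In the diene, C9-C4 rises to a double bond, C1-C2 rises to a double bond, and C4-C1 drops to a single bond. C9 is a terminal methylene carbon. Across C1-C2, you see C4 and the phenyl group drawn cis.

Only the level of the energy changes: the geometries are those of B3LYP-D3(BJ)/def2-SVP; the comparison is of electronic energies in the gas phase; a reaction energy is the difference between the separate, relaxed molecules of the two sides. This step's reaction energy reads 3.1 kcal/mol at B3LYP-D3(BJ)/def2-SVP and -2.9 kcal/mol at B3LYP-D3(BJ)/def2-TZVP: a shift of -6.0 kcal/mol; the two levels give the reaction energy opposite signs. Among the 492 steps counted for this class, the shift has a median of -6.4 kcal/mol, eight of ten from -7.1 kcal/mol to -5.9 kcal/mol; among those counted, this step lies inside that span. For a further step of this class, its reaction energy at B3LYP-D3(BJ)/def2-SVP less 6.4 kcal/mol stands for the one at B3LYP-D3(BJ)/def2-TZVP, allowing 0.7 kcal/mol, that span's farthest reach from its median; it is the shift's spread that the margin measures: how near either level comes to the true value is another matter. On this step: 3.1 kcal/mol less 6.4 kcal/mol gives -3.3 kcal/mol; the calculation at B3LYP-D3(BJ)/def2-TZVP has -2.9 kcal/mol, a gap of 0.4 kcal/mol, inside the margin. On the same geometries ωB97M-V/def2-TZVP gives this step a reaction energy of +3.2 kcal/mol. Whether the step is uphill or downhill therefore depends on the level.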